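Notes to self on dihydrogen loss from `[CH3:8][NH:6][OH:5]`. Start with what is drawn. The skeleton is a chain of three heavy atoms: the methyl carbon C8, the nitrogen N6 and the oxygen O5. N6 sits in the middle and carries one hydrogen of its own, which stays where it is. O5 carries H5. C8 carries three hydrogens, and one of them, H8, is the one that leaves. With labels the whole thing is `[OH:5][NH:6][CH3:8]>>[O-:5][NH+:6]=[CH2:8].[H][H]`.

Bookkeeping of the bonds: C8-H8 breaks, O5-H5 breaks, and H5-H8 forms. On the drawn product `[CH2:8]=[NH+:6][O-:5]` C8-N6 rises to a double bond, the nitrogen has a formal positive charge and the oxygen a formal negative one. The other product is `[H][H]`. The reacting atoms O5, H5, H8, C8 and N6 close a ring of five atoms at the transition state.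

What would one say from the structures alone? The forecaster reasoned that nothing stabilises the two sigma bonds while they are being broken, so it expected a costly barrier of the kind it associated with unassisted dihydrogen extrusion from a saturated framework. It thought that the products lie above the reactant, so the transition state should sit on the product side. The forecaster argued that the bond from carbon to hydrogen would have to loosen to give its hydrogen hydridic character, and that this hydrogen would then pull off the hydroxyl proton. The change at carbon was therefore expected to come before the change at oxygen. The forecaster pictured both events as coupled through one saddle, and it expected no intermediate on the way.

Now along the path. Conventions, so I do not have to look them up again: barriers are counted from the minimum at the reactant end of the path; unless something else is named they are given in electronic energy, in the gas phase, at B3LYP-D3(BJ)/def2-SVP. Also, by bond order is meant the Wiberg bond order in the IAO basis.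

On the way up, the thing to look at is the distance between the two hydrogens next to the two bonds that hold them: at 26% of the stretch of the path in which the bonds change the electronic energy at B3LYP-D3(BJ)/def2-SVP in the gas phase is 44.2 kcal/mol above the minimum at the reactant end of the path, with H5-H8 at 1.19 Å (bond order 0.25), C8-H8 at 1.52 Å (0.62), O5-H5 at 1.18 Å (0.63).

Where does the top come? In the calculation, the transition state comes at 42% of the stretch of the path in which the bonds change. The climb to it is a barrier in electronic energy above the minimum at the reactant end of the path at B3LYP-D3(BJ)/def2-SVP in the gas phase that comes to 51.5 kcal/mol. A single point on the same geometry gives a barrier in electronic energy above the minimum at the reactant end of the path at ωB97M-V/def2-TZVP//B3LYP-D3(BJ)/def2-SVP in the gas phase that comes to 58.8 kcal/mol. On the height, the blind forecast of 78.0 kcal/mol for the barrier in electronic energy above the minimum at the reactant end of the path at B3LYP-D3(BJ)/def2-SVP in the gas phase was 26.5 kcal/mol too high. As for the position of the saddle, the blind forecast that the transition state would be late does not hold: judged by how far the bond changes have come, the transition state is central.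

Next question: which of the two breaking bonds goes when? The computed midpoints are these: C8-H8 reaches half of its change at 35% of the stretch of the path in which the bonds change, and O5-H5 reaches half of its change at 38% of that stretch. For the new bond, H5-H8 reaches half of its change at 40% of that stretch. The sequence: the blind forecast that C8-H8 would change before O5-H5 along the path stays open: the calculation does not settle it.

The forecast that the path would run in one stage holds: along the path the bonds change in one stage.

Finally the product end, where the check is whether the pair H5 and H8 still has any contact with C8 and O5: at 97% of the stretch of the path in which the bonds change the electronic energy at B3LYP-D3(BJ)/def2-SVP in the gas phase is 33.7 kcal/mol above the minimum at the reactant end of the path, with H5-H8 at 0.80 Å (bond order 0.92), C8-H8 at 2.25 Å (0.05), O5-H5 at 1.88 Å (0.07).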